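I start where the forecaster started. The forecaster thought of a ring closure in a single saddle point, with only pi bonding given up. It reasoned that the cost would lie in bending the two molecules and in how their orbitals pair up.

Let me fix the atoms before I go on. I write the step as `C[N-:8][N+:1]#[C:2]C(F)(F)F.C[C:6]#[CH:4]>>C[n:8]1[n:1][c:2](C(F)(F)F)[c:6](C)[cH:4]1`. To name the molecules, partner A is `C[N-:8][N+:1]#[C:2]C(F)(F)F`, which bears N1, C2 and N8, and partner B is `[CH:4]#[C:6]C`, which bears C4 and C6. C2 carries the trifluoromethyl group. N8 carries a methyl group. C6 carries the methyl group of the alkyne, and C4 carries a hydrogen. C2-C6 forms. N8-C4 forms. That closes a ring of five atoms, N8, N1, C2, C6 and C4.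

Now the reasoning toward the barrier. The forecaster reasoned that the trifluoromethyl group would pull electron density out of the dipole and make it the electrophilic side. It thought that the filled orbital of the alkyne would weigh more on the terminal carbon. The forecaster judged that joining the dipole carbon to the methyl-bearing carbon would be the poorer orbital pairing. It also expected a cost from setting the methyl group next to the trifluoromethyl group. The forecaster concluded that the barrier should lie above that of an ordinary case of this kind. It added an entropic cost that it assumed to be partly paid in the complex.

Then the geometry. The forecaster argued that the carbon end of the dipole would be the more reactive terminus. It expected the carbon-carbon contact to be the shorter of the two, and it expected the nitrogen-carbon contact to stay longer. The forecaster reasoned that a strongly exergonic ring formation should leave both new bonds long and the molecules only slightly bent. It guessed an early saddle point.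

Now I turn to the calculation. I take the lengths one at a time. The optimised saddle point has a C2-C6 distance of 2.34 Å at the transition state. On this carbon-carbon contact, the forecast of 2.22 Å for C2-C6 was 0.12 Å too short, which counts as a hit. The other contact comes out as an N8-C4 distance of 2.44 Å. The forecast of 2.40 Å for N8-C4 was 0.04 Å too short, which counts as a hit.

How far have the bonds come? A convention is needed here: by bond order is meant the Wiberg bond order in the IAO basis, by charge the IAO charge, at B3LYP-D3(BJ)/def2-SVP. I find a C2-C6 bond order of 0.22 at the transition state and an N8-C4 bond order of 0.19. In terms of progress, on average the two forming bonds stand at 16% of their change in bond order. As to where the saddle point lies on the path, the blind forecast that the transition state would be early holds: this is an early transition state.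

What does bending cost? I need energies now, and energies are given in free energy (low modes after Grimme, 1 M) at ωB97M-V/def2-TZVP//B3LYP-D3(BJ)/def2-SVP in the gas phase, unless something else is named, and a barrier is counted from the complex of the two partners. Splitting the electronic barrier into its parts, the 11.0 kcal/mol of electronic energy to distort partner A, the 5.3 kcal/mol of electronic energy to distort partner B and the electronic interaction energy of -11.3 kcal/mol between them add up to the barrier of 5.0 kcal/mol in electronic energy above the separated molecules at B3LYP-D3(BJ)/def2-SVP in the gas phase.

The end of the path comes next. The ring closure carries a -105.2 kcal/mol reaction energy in free energy (low modes after Grimme, 1 M) between the minima at the two ends of the path at ωB97M-V/def2-TZVP//B3LYP-D3(BJ)/def2-SVP in the gas phase.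

The height of the climb remains. The calculation gives a barrier in free energy (low modes after Grimme, 1 M) above the complex of the two partners at ωB97M-V/def2-TZVP//B3LYP-D3(BJ)/def2-SVP in the gas phase that comes to 14.9 kcal/mol. Set against that number, the blind forecast of 20.5 kcal/mol for the barrier in free energy (low modes after Grimme, 1 M) above the complex of the two partners at ωB97M-V/def2-TZVP//B3LYP-D3(BJ)/def2-SVP in the gas phase was 5.6 kcal/mol too high.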